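How high is the barrier of the step `c12cc(C[C:8]3C(=O)O[C:1]([C:4]=3c3ccc(cc3)O)O)ccc2OC(CC1)(C)C.c1cccc(c1)S([CH:9]=[CH2:7])(=O)=O>>O=S(=O)(c1ccccc1)[CH:9][CH2:7][C@@:1]1(O)[C:4](c2ccc(O)cc2)=[C:8](Cc2cc3CCC(C)(Oc3cc2)C)C(=O)O1`, and how long is C1-C7 at its transition state?

The forecaster thought that the radical at C1 of the substrate would be strongly stabilised. It reasoned that the hydroxy group and the ring oxygen on C1 would both donate lone-pair density. It also reasoned that C1 would be conjugated through the C8-C4 double bond to the lactone carbonyl. It mistakenly expected the aryl ring on C4 to spread the unpaired electron further, but C4 is the middle carbon of the allyl radical, so that ring is only cross-conjugated.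

In the phenyl vinyl sulfone, C9 is the alkene carbon bonded to sulfur and C7 is the methylene end. As drawn, C1-C7 forms between the two reactants, C7-C9 becomes single, and the unpaired electron stands on C9 in the product. The step is an addition of a carbon radical to an alkene bearing an acceptor group.

The forecaster judged that addition would sacrifice all of the delocalisation around C1. It expected the new radical at C9 to gain only some stabilisation from the sulfonyl group. The forecaster concluded that the step would not be very exothermic. Polarity should help somewhat. The forecaster pictured a nucleophilic radical centre meeting an electron-poor alkene at its terminal carbon. That match should lower the barrier, but it should not cancel the lost stabilisation. The forecaster assumed that loss of soft modes would add to the electronic barrier in free energy. It reasoned that a stabilised radical would give a transition state somewhat later than that of a reactive alkyl radical. The forecaster inferred one figure for the barrier and one for C1-C7 at the transition state.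

For the energies in this answer, numbers mean gas-phase free energy (low modes after Grimme, 298 K, 1 atm), counted from the complex of both partners. A neural network potential named OrbMol v2 produced both energies and geometries.

The step faces a 23.1 kcal/mol barrier. The blind forecast of 15.0 kcal/mol for the barrier turned out 8.1 kcal/mol too low. The reaction carries a 7.4 kcal/mol reaction energy between the path's two minima. The barrier counts from a single conformer and arrangement of the partners, and a lower one is not ruled out.

Now the geometries, one picture at a time. The reactant side has C7-C9 measuring 1.32 Å at the start of the path, C4-C1 measuring 1.39 Å at the path's reactant end and C8-C4 measuring 1.40 Å at the reactant end. The product side has C7-C9 measuring 1.48 Å at the path's end, C4-C1 measuring 1.52 Å in the path's last minimum and C8-C4 measuring 1.33 Å at the end of the path. The new bond appears there with C1-C7 measuring 1.54 Å at the end of the path. The transition state shows C7-C9 of length 1.38 Å at the saddle, C4-C1 measuring 1.46 Å at the saddle and C8-C4 measuring 1.35 Å in the transition structure. For the forming bond itself, the saddle point has C1-C7 at 2.06 Å in the transition structure. The guess of 2.22 Å for C1-C7 proved 0.16 Å too long. The potential was built to copy ωB97M-V/def2-TZVPD. The drawing leaves out a hydrogen bond from a hydroxyl hydrogen of the substrate to a sulfonyl oxygen of the phenyl vinyl sulfone, present at all three points.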